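`CC(C)O/[CH:7]=[CH:6]\[CH2:3][O:5][C:1]#[N:9]`

One group is swapped and nothing else: the substituent on C7. The isopropoxy member starts from `CC(C)O/[CH:7]=[CH:6]\[CH2:3][O:5][C:1]#[N:9]`, the 1,3-dioxolan-2-yl member from `C1COC(/[CH:7]=[CH:6]\[CH2:3][O:5][C:1]#[N:9])O1`. In the first, an oxygen joins the group to C7; in the second, the ring carbon between the two ring oxygens does. The step is drawn for the first member as `CC(C)O/[CH:7]=[CH:6]\[CH2:3][O:5][C:1]#[N:9]>>CC(C)O[C@@H:7]([CH:6]=[CH2:3])[N:9]=[C:1]=[O:5]`, and the drawing for the second differs in that group alone. N9-C7 forms, O5-C3 breaks, C3-C6 and C1-O5 each rise to a double bond, C1-N9 drops from a triple to a double bond and C6-C7 drops to a single bond. So the swapped group sits directly on an atom that gains a bond, while O5-C3 breaks at the other end of the chain of C7, C6 and C3.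

What has to be known before anything can be said about this swap? How high is the barrier in each member? What do the forming and the breaking bond look like at each transition state? What charge sits on the reacting atoms, and where does the step end?

The barrier comes before everything else, and its terms need fixing: unless the sentence names something else, read every energy as electronic energy at ωB97M-V/def2-TZVP on geometries from B3LYP-D3(BJ)/def2-SVP in the gas phase and every barrier as measured from the reactant at its lowest located minimum. For the two reactants the calculation reports this: from the isopropoxy member to the 1,3-dioxolan-2-yl member the barrier in electronic energy above the reactant at its lowest located minimum at ωB97M-V/def2-TZVP//B3LYP-D3(BJ)/def2-SVP in the gas phase goes up by 7.7 kcal/mol, from 13.1 kcal/mol to 20.8 kcal/mol.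

A barrier by itself names no bond, and the sceptic turns to the saddle points, where in each member the reacting atoms form a ring of six atoms. For what comes next, charges are IAO charges and bond orders are Wiberg bond orders in the IAO basis, at B3LYP-D3(BJ)/def2-SVP. How far along the path does each saddle point stand? The transition state is early in both members.

The group stands on C7. The bond to ask about now is N9-C7, the one that closes on that carbon. In the optimised structures, N9-C7 at the transition state of the isopropoxy member, 2.71 Å, is longer than that bond at the transition state of the 1,3-dioxolan-2-yl member, 2.47 Å. What of O5-C3, at the other end of the chain? The two members are about the same in the O5-C3 distance and the charge on C3, all at the transition state.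

Which bond has come further within each member? At the transition state of the isopropoxy member, N9-C7 is less advanced than O5-C3. At the transition state of the 1,3-dioxolan-2-yl member, O5-C3 is further along than N9-C7.

The charges come next, beginning on the carbon that carries the group: the charge on C7 at the transition state of the isopropoxy member, 0.19 e, is more positive than that at the transition state of the 1,3-dioxolan-2-yl member, -0.03 e. At the nitrogen that attacks it, the charge on N9 at the transition state of the isopropoxy member, -0.46 e, is more negative than that at the transition state of the 1,3-dioxolan-2-yl member, -0.42 e. At the oxygen leaving C3, the charge on O5 at the transition state of the 1,3-dioxolan-2-yl member, -0.37 e, is more positive than that at the transition state of the isopropoxy member, -0.41 e.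

Where does the step end? The reaction energy in electronic energy between the reactant and the product, each at its lowest located minimum at ωB97M-V/def2-TZVP//B3LYP-D3(BJ)/def2-SVP in the gas phase for the isopropoxy member, -23.0 kcal/mol, is higher than that for the 1,3-dioxolan-2-yl member, -28.4 kcal/mol.

A sceptic also asks for a second reading of the barriers: the barrier in electronic energy above the reactant at its lowest located minimum at B3LYP-D3(BJ)/def2-SVP in the gas phase for the isopropoxy member, 9.3 kcal/mol, is lower than that for the 1,3-dioxolan-2-yl member, 16.8 kcal/mol.

Does the barrier go along with the N9-C7 distance at the transition state?

In this pair the lower barrier in electronic energy above the reactant at its lowest located minimum at ωB97M-V/def2-TZVP//B3LYP-D3(BJ)/def2-SVP in the gas phase goes with the longer N9-C7 distance at the transition state.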